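`CC(=O)[N:3]=[S@@:9](c1ccccc1)[CH2:7][C:5]([N+](=O)[O-])=[CH2:2]`

Notes to self: one saddle point, several levels. Start at the sulfur. S9 carries a phenyl ring, a double bond to N3 and a single bond to the methylene carbon C7. N3 carries the acetyl group. C7 is joined to C5, and C5 holds the nitro group and a double bond to the methylene end C2.

The step as drawn: `CC(=O)[N:3]=[S@@:9](c1ccccc1)[CH2:7][C:5]([N+](=O)[O-])=[CH2:2]>>CC(=O)[N:3]([CH2:2][C:5]([N+](=O)[O-])=[CH2:7])[S:9]c1ccccc1`

The step drawn here, read from left to right, is a [2,3] rearrangement of an allyl sulfilimine to an N-allyl sulfenamide.

Reading one side against the other, C2-N3 forms and C7-S9 breaks. C5-C7 rises to a double bond, and C2-C5 and N3-S9 each drop to a single bond. On the product side N3 holds the acetyl group, S9 and C2, and the nitro group is still on C5.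

The saddle point and the minima on both sides were optimised at B3LYP-D3(BJ)/def2-SVP, and every other level in these notes is a single point on those geometries. What is open? How high is the barrier at each level? How far does each level shift it from the geometry's own level? What does the reaction energy come to at each?

For these notes, the setting, unless another is named: electronic energy, B3LYP-D3(BJ)/def2-SVP, the gas phase; a barrier is measured from the reactant at its lowest located minimum.

Shifts come first, one level at a time. To begin, going from B3LYP-D3(BJ)/def2-SVP to B3LYP/def2-SVP//B3LYP-D3(BJ)/def2-SVP, in electronic energy in the gas phase, moves the barrier, counted from the reactant at its lowest located minimum, by 0.8 kcal/mol, which counts as about the same. Next functional, same basis set: going from B3LYP-D3(BJ)/def2-SVP to PBE0-D3(BJ)/def2-SVP//B3LYP-D3(BJ)/def2-SVP, in electronic energy in the gas phase, moves the barrier, counted from the reactant at its lowest located minimum, by 0.9 kcal/mol, which counts as about the same. Staying on that basis set with a third functional, going from B3LYP-D3(BJ)/def2-SVP to ωB97X-D/def2-SVP//B3LYP-D3(BJ)/def2-SVP, in electronic energy in the gas phase, raises the barrier, counted from the reactant at its lowest located minimum, by 3.5 kcal/mol. Same functional, another basis set: going from B3LYP-D3(BJ)/def2-SVP to ωB97X-D/6-311+G(d,p)//B3LYP-D3(BJ)/def2-SVP, in electronic energy in the gas phase, raises the barrier, counted from the reactant at its lowest located minimum, by 4.5 kcal/mol. Then the remaining level: going from B3LYP-D3(BJ)/def2-SVP to ωB97M-V/def2-TZVP//B3LYP-D3(BJ)/def2-SVP, in electronic energy in the gas phase, raises the barrier, counted from the reactant at its lowest located minimum, by 7.2 kcal/mol.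

Now the barriers themselves, in that order, opening with the geometry's own level. The calculation gives this step a barrier of 10.6 kcal/mol at B3LYP-D3(BJ)/def2-SVP in the gas phase, in electronic energy, above the reactant at its lowest located minimum. Next comes a barrier of 11.4 kcal/mol at B3LYP/def2-SVP//B3LYP-D3(BJ)/def2-SVP in the gas phase, in electronic energy, above the reactant at its lowest located minimum. The second functional on that basis set brings a barrier of 11.5 kcal/mol at PBE0-D3(BJ)/def2-SVP//B3LYP-D3(BJ)/def2-SVP in the gas phase, in electronic energy, above the reactant at its lowest located minimum. The third one brings a barrier of 14.1 kcal/mol at ωB97X-D/def2-SVP//B3LYP-D3(BJ)/def2-SVP in the gas phase, in electronic energy, above the reactant at its lowest located minimum. Its other basis set brings a barrier of 15.1 kcal/mol at ωB97X-D/6-311+G(d,p)//B3LYP-D3(BJ)/def2-SVP in the gas phase, in electronic energy, above the reactant at its lowest located minimum. The remaining level closes the row with a barrier of 17.8 kcal/mol at ωB97M-V/def2-TZVP//B3LYP-D3(BJ)/def2-SVP in the gas phase, in electronic energy, above the reactant at its lowest located minimum.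

And the two ends of the step, reactant against product, in the same order? The geometry's own level has a reaction energy of -28.8 kcal/mol at B3LYP-D3(BJ)/def2-SVP in the gas phase, in electronic energy, between the reactant and the product, each at its lowest located minimum. Next stands a reaction energy of -28.9 kcal/mol at B3LYP/def2-SVP//B3LYP-D3(BJ)/def2-SVP in the gas phase, in electronic energy, between the reactant and the product, each at its lowest located minimum. Then comes a reaction energy of -28.9 kcal/mol at PBE0-D3(BJ)/def2-SVP//B3LYP-D3(BJ)/def2-SVP in the gas phase, in electronic energy, between the reactant and the product, each at its lowest located minimum. The third functional has a reaction energy of -32.0 kcal/mol at ωB97X-D/def2-SVP//B3LYP-D3(BJ)/def2-SVP in the gas phase, in electronic energy, between the reactant and the product, each at its lowest located minimum. Its other basis set has a reaction energy of -27.0 kcal/mol at ωB97X-D/6-311+G(d,p)//B3LYP-D3(BJ)/def2-SVP in the gas phase, in electronic energy, between the reactant and the product, each at its lowest located minimum. The row closes with a reaction energy of -22.3 kcal/mol at ωB97M-V/def2-TZVP//B3LYP-D3(BJ)/def2-SVP in the gas phase, in electronic energy, between the reactant and the product, each at its lowest located minimum.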